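In `N#Cc1cccc(-c2ccc[c:2]([N:7]=[N+:3]=[N-:8])[n:1]2)c1>>N#Cc1cccc(-c2ccc[c:2]3[n:7][n:3][n:8][n:1]23)c1`, one bond has to be made, N1-N8, and none has to be broken outright: C2-N7 and N3-N8 both stay as links between the same atoms.

What are you looking at on the left? You see a pyridine ring with a group on each of the two carbons that flank its nitrogen, N1. One is the azide group on C2, the chain N7, N3, N8. The other is a phenyl ring on the carbon at the other side of N1, and that phenyl ring bears a cyano group meta to the pyridine ring.

What about formal charges? As drawn, N3 carries a positive charge, N8 a negative one and N7 none. In the product, as drawn, no atom carries a formal charge.

Which atoms have to meet? N8 is the terminal atom of the azide group, and N1 stands right next to C2, the carbon that holds the chain. Count along the path: N1, C2, N7, N3, N8. Link the two ends and you have a ring of five atoms, a tetrazole ring that shares the edge between N1 and C2 with the pyridine ring. In the product N1 has three ring neighbours: C2, N8 and the carbon that bears the phenyl ring.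

And the other two bonds? C2-N7 is a single bond on the left and gains double-bond character in the product. N3-N8 is drawn double on the left and stands as a bond of the new ring on the right.

Does anything leave? No atom is lost or gained, so reactant and product are isomers. The cyano group and the phenyl ring are drawn the same on both sides.

How high is the pass between these two structures?

Energies are electronic, at B3LYP-D3(BJ)/def2-SVP; the barrier is counted from the minimum at the reactant end of the path; each number in a solvent rests on single points at the gas-phase geometries and is set against the gas phase; 0.5 kcal/mol or less counts as about the same.

For this closure of N1-N8 the calculation finds a barrier of 21.2 kcal/mol in the gas phase.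

For acetonitrile, the conductor-like model lowers the barrier by 1.4 kcal/mol; SMD lowers it by 2.2 kcal/mol.

For toluene, the conductor-like model lowers the barrier by 0.7 kcal/mol; SMD lowers it by 1.2 kcal/mol.

In the conductor-like model the barrier comes out 0.7 kcal/mol lower in acetonitrile than in toluene.

By charge is meant the IAO charge.

The labelled atoms are the ring nitrogen N1, its neighbour C2 and the azide nitrogens N7, N3 and N8, and at them N1-N8 forms while C2-N7 and N3-N8 change in bond order.

At the transition state the labelled atoms bear 0.38 e less charge, signs aside, than at the reactant end of the path.

Of every 100 steps computed alike whose labelled atoms bear over 0.10 e less charge, signs aside, at the transition state, acetonitrile in the conductor-like model lowers the barrier in 31, leaves it about the same in 35 and raises it in 34: this step is one of the 31 with the lower barrier; in SMD acetonitrile lowers this step's barrier.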